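Problem. Ethyl methyl ether adds across the double bond of an alkene that bears a methyl group and a dihydroxymethyl group: `C[O:9][CH2:8]C.C[C:3](C(O)O)=[CH2:1]>>C[O:9][C:3](C)(C(O)O)[CH2:1][CH2:8]C`. How high is the barrier, and which of the bonds C8-O9 and C1-C8 is further along at the transition state? The answer is wanted in the following convention. The energies are electronic energies at B3LYP-D3/TZVP in the gas phase, each side as the set optimised it, each molecule on its own: the energies and the saddle point come from the RGD1 data set, which assigned the saddle point to this reaction with a trained classifier and reports no path followed from it at a DFT level. Ours are the bond orders (Wiberg, IAO basis) and the IAO charges, at B3LYP-D3(BJ)/def2-SVP on the set's geometries.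

Solution. The drawn structures are read to begin with. In the ether `C[O:9][CH2:8]C`, O9 carries a methyl group and the methylene carbon C8 of the ethyl group. In the alkene `C[C:3](C(O)O)=[CH2:1]`, the terminal methylene C1 is doubly bonded to C3, and C3 holds the methyl group and the dihydroxymethyl group. In the product `C[O:9][C:3](C)(C(O)O)[CH2:1][CH2:8]C`, the methoxy oxygen O9 sits on C3 and the ethyl carbon C8 sits on C1. Two bonds form, C1-C8 and C3-O9, and one bond breaks, C8-O9. The alkene bond C3-C1 drops to a single bond. The four reacting atoms C1, C3, O9 and C8 make up a ring of four atoms at the transition state.

What do the distances in that ring look like? The optimised saddle point has 2.37 Å for C1-C8 and 2.42 Å for C3-O9 and 2.37 Å for C8-O9 at the transition state. How much bonding do these contacts carry? The calculation gives a bond order of 0.31 for C8-O9 and a bond order of 0.33 for C1-C8, beside a bond order of 0.14 for C3-O9. How far has each of the two bonds in question come in its own change? On the breaking bond, C8-O9 stands at 69% of its change in bond order, and on the new carbon-carbon bond, C1-C8 stands at 32% of its change in bond order. The comparison asked for is then direct: at the transition state, C8-O9 is further along than C1-C8.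

How high does a four-membered arrangement of this kind lie? The computed result is a 71.3 kcal/mol barrier above the separate reactants. What does the exchange of bonds return on the product side? The addition has a reaction energy of -23.9 kcal/mol. For the back reaction the calculation finds a reverse barrier above the product that comes to 95.2 kcal/mol.

The answer: a barrier of 71.3 kcal/mol above the separate reactants at B3LYP-D3/TZVP; C8-O9 further along than C1-C8 at the transition state. A second calculation, at the more reliable ωB97M-V/def2-TZVP//B3LYP-D3(BJ)/def2-SVP and with each molecule at its lowest located minimum, gives this step a forward barrier of 82.8 kcal/mol.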